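Let us begin with a ring of five atoms, and with the reaction that builds it: `C[N:5]=[N+:3]=[N-:2].C[C:6]#[C:7]c1cccc(C#N)c1>>C[n:5]1[n:3][n:2][c:7](-c2cccc(C#N)c2)[c:6]1C`. N5, N3 and N2 are the three nitrogens of the first molecule, and C6 and C7 are the two carbons of the triple bond in the second. N5 carries a methyl group, C6 carries another, and C7 carries the benzene ring with its cyano group. Two new bonds close the ring, N5-C6 and N2-C7. The step drawn here, read from left to right, is a 1,3-dipolar cycloaddition of an azide to an alkyne.

Now we want to talk about the barrier of this step, and there we need to be careful. One saddle point stands at the top, yet what do we mean by its height? Which kind of energy do we quote, and from which zero do we count?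

We fix a convention for the board: barriers are counted from the separated molecules; unless something else is named they are given in electronic energy, in the gas phase, at ωB97M-V/def2-TZVP//B3LYP-D3(BJ)/def2-SVP. On that footing the calculation gives a 21.2 kcal/mol barrier in electronic energy above the separated molecules at ωB97M-V/def2-TZVP//B3LYP-D3(BJ)/def2-SVP in the gas phase. Let us walk along the kinds of energy, one rung at a time. With zero-point energy we have a 22.0 kcal/mol barrier in electronic energy with zero-point energy above the separated molecules at ωB97M-V/def2-TZVP//B3LYP-D3(BJ)/def2-SVP in the gas phase. The next rung is enthalpy, with a 21.5 kcal/mol barrier in enthalpy above the separated molecules at ωB97M-V/def2-TZVP//B3LYP-D3(BJ)/def2-SVP in the gas phase. Harmonic free energy comes next, and there we write down a 34.9 kcal/mol barrier in free energy (harmonic, 1 atm) above the separated molecules at ωB97M-V/def2-TZVP//B3LYP-D3(BJ)/def2-SVP in the gas phase. Treating the low modes after Grimme, we arrive at a 35.3 kcal/mol barrier in free energy (low modes after Grimme, 1 atm) above the separated molecules at ωB97M-V/def2-TZVP//B3LYP-D3(BJ)/def2-SVP in the gas phase.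

One more choice remains, the standard state. It is the reference condition to which a free energy refers, and for a dissolved species that reference is a fixed concentration of each species, whereas for a gas it is a fixed pressure.

Taking the harmonic treatment on this footing, we find a 33.0 kcal/mol barrier in free energy (harmonic, 1 M) above the separated molecules at ωB97M-V/def2-TZVP//B3LYP-D3(BJ)/def2-SVP in the gas phase. The Grimme treatment of the low modes on the same footing gives a 33.4 kcal/mol barrier in free energy (low modes after Grimme, 1 M) above the separated molecules at ωB97M-V/def2-TZVP//B3LYP-D3(BJ)/def2-SVP in the gas phase.

Now for the zero itself. The two partners also form a complex, and that minimum stands at the reactant end of the path. From there our count starts with a 25.7 kcal/mol barrier in electronic energy above the complex of the two partners at ωB97M-V/def2-TZVP//B3LYP-D3(BJ)/def2-SVP in the gas phase. The free energy on the same zero shows a 29.8 kcal/mol barrier in free energy (harmonic, 1 M) above the complex of the two partners at ωB97M-V/def2-TZVP//B3LYP-D3(BJ)/def2-SVP in the gas phase.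

How far apart do the two zeros lie? Counted from the complex of the two partners the barrier in electronic energy at B3LYP-D3(BJ)/def2-SVP in the gas phase is 6.3 kcal/mol higher than counted from the separated molecules. The depth of the complex is no sharp number here: in a double-zeta basis close partners borrow each other's basis functions, and that lowers both the complex and the transition state by a few kcal/mol against the separated molecules.

Where does the step lead? The ring closes to `Cc1c(-c2cccc(C#N)c2)nnn1C`. The step has a reaction energy of -67.2 kcal/mol in electronic energy between the minima at the two ends of the path at B3LYP-D3(BJ)/def2-SVP in the gas phase. The step shows a reaction energy of -69.9 kcal/mol in electronic energy between the minima at the two ends of the path at ωB97M-V/def2-TZVP//B3LYP-D3(BJ)/def2-SVP in the gas phase.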